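Question: for the step `C[C@@H](C[CH2:8]O)/[CH:3]=[NH+:2]\[CH-:6]N>>CC1C[CH:8](O)[CH:6](N)[NH:2][CH2:3]1`, how high is the barrier, how long are the two bonds to the migrating hydrogen at the saddle point, and where on the path does that saddle point lie?

The forecaster could see the two drawn structures, the list of bonds that change, the level of theory and the medium. It could see no energy, no distance and no bond order. The reactant `C[C@H](/[CH:3]=[NH+:2]\[CH-:6]N)C[CH2:8]O` is an open chain. It carries a formal positive charge on N2 and a formal negative charge on C6, and the hydroxyl group stands on C8 at the other end of the chain. The product `CC1[CH2:3][NH:2][CH:6](N)[CH:8](O)C1` is a neutral ring of six atoms. To get there, C8-C6 forms and closes the ring, C3-H8 forms, and C8-H8 breaks. As drawn, the double bond C3-N2 drops to a single bond.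

The forecaster reasoned that H8 would leave C8 as a hydride and go to C3. It thought that the hydroxyl group on C8 should ease this departure, and that the positive charge on N2 should make C3 ready to take the hydride up. The forecaster pictured C6 attacking C8 while H8 departs. It reasoned that this double demand on C8 and the bending of the chain should put the barrier above that of a plain hydride shift. The forecaster assumed that a charge-separated reactant going to a neutral ring should release energy. It concluded that the reorganisation at C8 would still keep H8 roughly midway between C8 and C3. From this the forecaster expected a central saddle point, with C3-H8 still long and C8-H8 somewhat stretched.

Now the calculation, beginning with the geometry. The reacting atoms form a ring of five atoms at the saddle point. The forming bond to hydrogen appears with C3-H8 at 1.33 Å at the transition state, against C3-H8 at 1.11 Å at the product end of the path. On this distance, the blind forecast of 1.45 Å for C3-H8 at the transition state came out 0.12 Å too long, which counts as a hit. The breaking bond starts with C8-H8 at 1.10 Å at the reactant end of the path, and the optimised saddle point has C8-H8 at 1.48 Å at the transition state. The forecast of 1.30 Å for C8-H8 came out 0.18 Å too short. The ring-closing contact is found with C8-C6 at 2.72 Å, and it ends with C8-C6 at 1.54 Å at the product end of the path.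

The motion across the saddle point is described by a single imaginary frequency of 1252i cm-1. Within that mode, C8-H8 makes up 54% of the stretching of the three forming and breaking bonds in the imaginary mode, and C3-H8 makes up 46% of the stretching of the three forming and breaking bonds in the imaginary mode. For the carbon-carbon contact, C8-C6 makes up 0% of the stretching of the three forming and breaking bonds in the imaginary mode.

The next thing to ask is how far each bond has come. A word on definitions: bond orders are Wiberg bond orders in the IAO basis and charges are IAO charges, at B3LYP-D3(BJ)/def2-SVP. For the hydrogen transfer, C8-H8 has made 55% of its change in bond order at the transition state, and C3-H8 has made 55% of its change in bond order. For the ring closure, C8-C6 has made 23% of its change in bond order. As to the sequence, along the path C8-H8 and C3-H8 change together, and along the path C8-C6 lags behind C3-H8. All the same, the path runs in one stage. For the three bonds as a set, on average the three forming and breaking bonds stand at 44% of their change in bond order at the transition state. Regarding the place of the saddle point, the blind forecast that the transition state would be central holds: this is a central transition state.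

Last come the energies, and their convention is this: unless something else is named, an energy here is an electronic energy at ωB97M-V/def2-TZVP on geometries from B3LYP-D3(BJ)/def2-SVP in the gas phase, and a barrier is counted from the minimum at the reactant end of the path. The ring closure comes with a reaction energy of -52.2 kcal/mol in electronic energy between the minima at the two ends of the path at ωB97M-V/def2-TZVP//B3LYP-D3(BJ)/def2-SVP in the gas phase. Two further functionals serve as a check on the climb: one yields a barrier of 37.9 kcal/mol in electronic energy above the minimum at the reactant end of the path at B3LYP-D3(BJ)/def2-SVP in the gas phase. The other yields a barrier of 41.1 kcal/mol in electronic energy above the minimum at the reactant end of the path at M06-2X/def2-TZVP//B3LYP-D3(BJ)/def2-SVP in the gas phase. The answer to the opening question is a barrier of 38.8 kcal/mol in electronic energy above the minimum at the reactant end of the path at ωB97M-V/def2-TZVP//B3LYP-D3(BJ)/def2-SVP in the gas phase. Against this value, the blind forecast of 27.0 kcal/mol for the barrier in electronic energy above the minimum at the reactant end of the path at ωB97M-V/def2-TZVP//B3LYP-D3(BJ)/def2-SVP in the gas phase came out 11.8 kcal/mol too low.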